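The reactant `N#CC[C:9]1([N+:7](=[O:2])[O-:3])CC[CH2:1]1` is a four-membered carbon ring that bears a nitro group and a cyanomethyl chain on one and the same ring atom. That ring atom is C9, with the nitro nitrogen N7 bound to it. Its ring neighbour C1 is a methylene carbon holding H1, and O3 is one of the two oxygens on N7. The step as drawn is `N#CC[C:9]1([N+:7](=[O:2])[O-:3])CC[CH2:1]1>>N#CC[C:9]1=[CH:1]CC1.[N:7](=[O:2])[OH:3]`. The step drawn here, read from left to right, is a five-centre loss of nitrous acid from a nitroalkane. Reading the two sides, H1-O3 forms, H1-C1 and C9-N7 break, and C1-C9 rises to a double bond. Do the hydrogen transfer and the departure of the nitro group belong to one event, or does an intermediate lie between them? What do the reacting bonds look like at the saddle point, and where does it lie between the two ends?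

The optimised reactant has an H1-C1 distance of 1.10 Å at the reactant end of the path and a C9-N7 distance of 1.52 Å. The transition state, a saddle point with a single imaginary frequency of 1406i cm-1, has lengths of 1.26 Å for H1-O3 and 1.37 Å for H1-C1 and 2.25 Å for C9-N7 at the transition state. The product side closes with an H1-O3 distance of 0.98 Å at the product end of the path. Which motions make up the imaginary mode? H1-O3 makes up 50% of the stretching of the three forming and breaking bonds in the imaginary mode, H1-C1 makes up 50% of the stretching of the three forming and breaking bonds in the imaginary mode, and C9-N7 makes up 0% of the stretching of the three forming and breaking bonds in the imaginary mode. As for the course of the reaction, the path runs in one stage, and along the path H1-C1 and H1-O3 change together.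

The next question is how far each bond has come, and the charges are IAO charges and the bond orders are of Wiberg's kind, in the IAO basis, at B3LYP-D3(BJ)/def2-SVP. H1-O3 has made 54% of its change in bond order at the transition state, H1-C1 has made 60% of its change in bond order, and C9-N7 has made 76% of its change in bond order. On average the three forming and breaking bonds stand at 63% of their change in bond order, and the transition state is late. The ring atoms C1 and C9 are linked with a C1-C9 bond order of 1.39 at the transition state, and the nitrogen has an N7-O3 bond order of 1.32 beside an N7-O2 bond order of 1.70. Which of the two breaking bonds retains more of its bond order? The bond order of H1-C1 at the transition state, 0.40, is larger than that of C9-N7, 0.21.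

What becomes of the charge on the two atoms that lose their bonds? The moving hydrogen starts with a charge of 0.15 e on H1 at the reactant end of the path and carries a charge of 0.28 e on H1 at the transition state. The nitrogen starts with a charge of 0.55 e on N7 at the reactant end of the path and carries a charge of 0.27 e on N7 at the transition state.

How high is the climb to this saddle point, and where does the step end? For the energies, here the level is B3LYP-D3(BJ)/def2-TZVP//B3LYP-D3(BJ)/def2-SVP in the gas phase, energies are told in electronic energy and a barrier is measured from the minimum at the reactant end of the path, save where something else is named. The calculation gives a 46.5 kcal/mol barrier above the minimum at the reactant end of the path, in electronic energy at B3LYP-D3(BJ)/def2-TZVP//B3LYP-D3(BJ)/def2-SVP in the gas phase. At the far end of the step stands a reaction energy of 18.6 kcal/mol between the minima at the two ends of the path, in electronic energy at B3LYP-D3(BJ)/def2-TZVP//B3LYP-D3(BJ)/def2-SVP in the gas phase.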